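The forecaster reasoned from one drawing: `COC[N:1]=[N+:4]=[N-:3].CC[CH:7]=[C:2](C)C>>CC[C@H:7]1[N:1](COC)[N:4]=[N:3][C:2]1(C)C`. It thought of the azide as a linear dipole that would add across the carbon-carbon double bond and close a ring. The step drawn here, read from left to right, is a 1,3-dipolar cycloaddition of an azide to an alkene. Partner A is `COC[N:1]=[N+:4]=[N-:3]`, which bears N1, N3 and N4, and partner B is `CC[CH:7]=[C:2](C)C`, which bears C2 and C7. Read off the drawing, N1 carries the methoxymethyl group, N4 stands in the middle of the azide chain, and N3 is its terminal atom. C7 and C2 are the two carbons of the double bond: C2 carries two methyl groups, and C7 carries an ethyl group and one hydrogen. The bonds N1-C7 and N3-C2 form, while N1-N4 and C7-C2 each drop to a single bond. The ring of the product has five atoms: C7, N1, N4, N3 and C2, with N4 and N3 joined by a double bond.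

The forecaster reasoned that neither partner has a strong polarizing group. It expected an ordinary orbital gap between them. It expected the two methyl groups on C2 and the azide's loss of linearity to push the barrier up somewhat. The forecaster judged that these points were enough to fix one figure for the barrier above the complex of the two partners.

The forecaster expected the two forming bonds to differ in length. It expected N1-C7 to be the shorter contact because C7 bears a hydrogen. It reasoned that the two methyl groups on C2 would keep N3-C2 longer. For the look of the saddle point, the forecaster pictured both bonds still distant from their final lengths. It pictured the azide bent and the alkene carbons partly pyramidalized by then. The forecaster concluded that the transition state would stand in the middle of the path.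

The calculation locates a saddle point with a single imaginary frequency of 356i cm-1, and along the path the bonds change in one stage. At the nitrogen bearing the methoxymethyl group, the optimised structure has N1-C7 measuring 2.19 Å at the transition state; the forecast of 2.15 Å for N1-C7 is 0.04 Å shorter than the calculated value and counts as a hit. The terminal nitrogen makes its contact with N3-C2 measuring 2.15 Å; the forecast of 2.35 Å for N3-C2 is 0.20 Å longer than the calculated value. At the product end the ring carries N1-C7 measuring 1.47 Å at the product end of the path and N3-C2 measuring 1.50 Å.

How far have these bonds come by bond order? The charges are IAO charges and the bond orders are of Wiberg's kind, in the IAO basis, at B3LYP-D3(BJ)/def2-SVP. On that scale the two contacts stand at an N1-C7 bond order of 0.30 at the transition state and an N3-C2 bond order of 0.34. The bonds inside the two partners keep an N1-N4 bond order of 1.40, a C7-C2 bond order of 1.49 and an N4-N3 bond order of 2.09. Nitrogen N1 carries -0.32 e on N1 at the reactant end of the path and then -0.25 e on N1 at the transition state. Carbon C7 carries -0.17 e on C7 at the reactant end of the path and then -0.09 e on C7 at the transition state. The two forming bonds have made 34% of their change in bond order on average, and the structure has a synchronicity of 0.94 at the transition state. The blind forecast that the transition state would be central does not hold: this is an early transition state.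

The remaining question is the height of the climb. Here the level is ωB97X-D/def2-TZVP//B3LYP-D3(BJ)/def2-SVP in the gas phase, energies are told in electronic energy and a barrier is measured from the complex of the two partners, save where something else is named. Taking each partner to its saddle-point shape has a price: the electronic distortion energy of partner B at B3LYP-D3(BJ)/def2-SVP in the gas phase, 8.6 kcal/mol, is smaller than that of partner A, 22.7 kcal/mol. Set against that price stands an electronic interaction energy of -16.9 kcal/mol between the two distorted partners at the transition state at B3LYP-D3(BJ)/def2-SVP in the gas phase. The closing of the ring comes with a -23.8 kcal/mol reaction energy between the minima at the two ends of the path, in electronic energy at ωB97X-D/def2-TZVP//B3LYP-D3(BJ)/def2-SVP in the gas phase. Counted from the separated molecules, the calculation also has a 14.5 kcal/mol barrier above the separated molecules, in electronic energy at B3LYP-D3(BJ)/def2-SVP in the gas phase. Taken from the complex, the climb comes out as a 26.9 kcal/mol barrier above the complex of the two partners, in electronic energy at ωB97X-D/def2-TZVP//B3LYP-D3(BJ)/def2-SVP in the gas phase; the blind forecast of 25.0 kcal/mol for the barrier in electronic energy above the complex of the two partners at ωB97X-D/def2-TZVP//B3LYP-D3(BJ)/def2-SVP in the gas phase lies 1.9 kcal/mol under the calculated value and counts as a hit.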